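What do the drawings alone allow one to say? One partner is `N#C[C:4]#[N+:9][O-:5]`. Its carbon C4 carries a cyano group and is triply bonded to N9, which bears a formal positive charge; N9 in turn is bonded to O5, which bears a formal negative charge. The other partner is `CC(C)/[CH:6]=[CH:7]/[N+](=O)[O-]`. Its double bond runs between C6 and C7, C6 carrying an isopropyl group and C7 a nitro group, the two groups trans across the double bond. The product is `CC(C)[C@H:6]1[C:4](C#N)=[N:9][O:5][C@@H:7]1[N+](=O)[O-]`, a ring of five atoms made of C4, N9, O5, C7 and C6.

Which bonds must change to get there? C4-C6 forms and O5-C7 forms, and these two close the ring. C4-N9 is drawn triple on the reactant side and double in the product. C6-C7 drops to a single bond. So the isopropyl-bearing carbon ends up next to the cyano-bearing carbon, and the nitro-bearing carbon ends up on oxygen.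

The drawings leave several things open. How high is the climb? Where on the path does the top lie? Do the two new bonds close as a pair, or one after the other? Each of these needs a number, and a number needs its conventions stated. For all that comes below, energies are given in electronic energy at B3LYP-D3(BJ)/def2-SVP in the gas phase, unless something else is named, and a barrier is counted from the complex of the two partners. As for the second yardstick, bond orders are Wiberg bond orders in the IAO basis.

Now to walk the path from the reactant end. The things to watch are the two gaps that must close, carbon to carbon and oxygen to carbon, and the energy that goes with them. On the way up, 26% into the stretch of the path in which the bonds change, the electronic energy at B3LYP-D3(BJ)/def2-SVP in the gas phase stands at 15.0 kcal/mol above the complex of the two partners; C4-C6 is 2.20 Å long (bond order 0.27), O5-C7 is 2.37 Å long (0.17).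

Is that already close to the top? For the position of the saddle point, the computed path says that the transition state lies at 30% of the stretch of the path in which the bonds change. The height at that place is a barrier of 15.2 kcal/mol in electronic energy above the complex of the two partners at B3LYP-D3(BJ)/def2-SVP in the gas phase. One functional is one opinion. What does a second one say of the same geometry? It comes out as a barrier of 17.1 kcal/mol in electronic energy above the complex of the two partners at ωB97M-V/def2-TZVP//B3LYP-D3(BJ)/def2-SVP in the gas phase.

What do the same two gaps look like on the far side of the summit, and where does the energy stand relative to the starting complex? On the product side, 75% into the stretch of the path in which the bonds change, the electronic energy at B3LYP-D3(BJ)/def2-SVP in the gas phase stands at 9.3 kcal/mol below the complex of the two partners; C4-C6 is 1.62 Å long (bond order 0.89), O5-C7 is 1.89 Å long (0.66).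

There remains the question of sequence, which wants a criterion that covers the whole path. One such criterion is the place where each new bond passes the midpoint of its change. By that count, C4-C6 reaches half of its change at 41% of the stretch of the path in which the bonds change, while O5-C7 reaches half of its change at 57% of that stretch. In the calculation's verdict on the sequence, along the path O5-C7 lags behind C4-C6.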